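The question is which bonds change in the step `C[S@:3](=[O:4])[CH2:9][CH2:6]c1ccc(OC(F)(F)F)cc1>>C[S:3][OH:4].FC(F)(F)Oc1ccc([CH:6]=[CH2:9])cc1`, between which named atoms, and what the molecules on each side are.

On the left, S3 carries three groups as drawn: a methyl group, the oxygen O4 through a double bond, and the methylene carbon C9. C9 is joined to C6, a carbon that holds the aromatic ring and two hydrogens, one of them named H6. The ring bears a trifluoromethoxy group para to C6, and the sulfur is drawn with a defined configuration.

As drawn, from left to right, this step is a sulfoxide syn elimination.

One molecule stands on the left, `C[S@:3](=[O:4])[CH2:9][CH2:6]c1ccc(OC(F)(F)F)cc1`, and two stand on the right. The first of these is `C[S:3][OH:4]`, methanesulfenic acid, in which S3 has the methyl group and O4 as its two neighbours and O4 is bonded to the former H6. The second is `C=Cc1ccc(OC(F)(F)F)cc1`, a styrene with the trifluoromethoxy group para to the vinyl group.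

H6 passes from C6 to O4. H6-O4 is the one new bond. Two bonds are gone, H6-C6 and C9-S3, and the loss of C9-S3 separates the sulfur fragment from the two-carbon chain. C6-C9 rises to a double bond, with C6 bearing the ring and one hydrogen, and C9 a methylene end. The sulfur-oxygen bond is drawn double on the left and single on the right, and the sulfur of the product is drawn with no configuration.

The geometries come from B3LYP-D3(BJ)/def2-SVP and stay the same at both levels; a reaction energy is the difference between the separate, relaxed molecules of the two sides; electronic energies in the gas phase are used throughout.

This step's reaction energy reads 10.9 kcal/mol at B3LYP-D3(BJ)/def2-SVP and 18.1 kcal/mol at ωB97M-V/def2-TZVP, a shift of +7.2 kcal/mol.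

For this class (87 counted steps), the shift has its median at +6.2 kcal/mol; +4.6 kcal/mol to +7.3 kcal/mol holds eight of ten; among those counted, this step lies inside that span.

Given a further step of the class, the class's rule gives that step's reaction energy at ωB97M-V/def2-TZVP as the one at B3LYP-D3(BJ)/def2-SVP plus 6.2 kcal/mol, allowing 1.6 kcal/mol (how far that span reaches from its median); the margin tells how well the one level can stand in for the other in this class, not how accurate either is.

This step by the rule: 10.9 kcal/mol plus 6.2 kcal/mol comes to 17.1 kcal/mol, where ωB97M-V/def2-TZVP gives 18.1 kcal/mol; the difference, 1.0 kcal/mol, is inside the margin.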